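Look first at what sits on the reacting atoms, before you think about any energy. In `CC[CH:2]=[N+:7]=[N-:4]` the carbon end, C2, carries an ethyl group and one hydrogen, and it is joined to N7, which is joined to the terminal N4. In `[CH:8]#[C:1]Cc1ncco1` the terminal carbon C8 carries only its hydrogen, while C1 carries a methylene group joined to an oxazole ring.

Now take the step as drawn: `CC[CH:2]=[N+:7]=[N-:4].c1coc(C[C:1]#[CH:8])n1>>CC[C@@H:2]1[N:7]=[N:4][CH:8]=[C:1]1Cc1ncco1`. The step drawn here, read from left to right, is a 1,3-dipolar cycloaddition of a diazo compound to an alkyne.

What changes? C2-C1 forms and N4-C8 forms, so the five atoms C2, N7, N4, C8 and C1 close into a ring. C2-N7 drops to a single bond, and C1-C8 drops to a double bond.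

What might you forecast from these drawings alone? The forecaster reasoned that the saturated linker keeps the oxazole from acting on the triple bond. It reasoned that this leaves an unactivated alkyne as the partner. Such an alkyne should be a poorer partner than an electron-poor one, and that should push the barrier up. The forecaster reasoned that the step trades two weak pi bonds for two sigma bonds. That trade should carry the step downhill.

So how high is the climb? Here the level is ωB97M-V/def2-TZVP//B3LYP-D3(BJ)/def2-SVP in the gas phase, energies are told in electronic energy and a barrier is measured from the separated molecules, save where something else is named. Over the saddle point the calculation finds a barrier that comes to 12.2 kcal/mol in electronic energy above the separated molecules at ωB97M-V/def2-TZVP//B3LYP-D3(BJ)/def2-SVP in the gas phase. On the height of the climb, the blind forecast of 23.0 kcal/mol for the barrier in electronic energy above the separated molecules at ωB97M-V/def2-TZVP//B3LYP-D3(BJ)/def2-SVP in the gas phase came out 10.8 kcal/mol too high.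

From where was that counted? From the separated molecules. The two partners also sit together as a complex at the start of the path, and that minimum is a zero of its own. Start the count there and you read a barrier that comes to 17.8 kcal/mol in electronic energy above the complex of the two partners at ωB97M-V/def2-TZVP//B3LYP-D3(BJ)/def2-SVP in the gas phase. The saddle point is the same one; only the zero has moved.

What happens if you keep the geometries and change the level? The barrier in electronic energy above the separated molecules in the gas phase, always with the saddle point and the minima on both sides as optimised at B3LYP-D3(BJ)/def2-SVP, comes to 8.3 kcal/mol at B3LYP-D3(BJ)/def2-SVP, 11.4 kcal/mol at B3LYP-D3(BJ)/def2-TZVP, 7.8 kcal/mol at PBE0-D3(BJ)/def2-SVP, 10.2 kcal/mol at PBE0-D3(BJ)/def2-TZVP and 12.2 kcal/mol at ωB97M-V/def2-TZVP. Now go through the shifts one at a time. With B3LYP-D3(BJ)/def2-SVP as the reference, B3LYP-D3(BJ)/def2-TZVP//B3LYP-D3(BJ)/def2-SVP gives a barrier, counted from the separated molecules, that is 3.1 kcal/mol higher, in electronic energy in the gas phase. Switch the functional next: with B3LYP-D3(BJ)/def2-SVP as the reference, PBE0-D3(BJ)/def2-SVP//B3LYP-D3(BJ)/def2-SVP moves the barrier, counted from the separated molecules, by no more than 0.5 kcal/mol, in electronic energy in the gas phase: the two values count as about the same. With both changes made, with B3LYP-D3(BJ)/def2-SVP as the reference, PBE0-D3(BJ)/def2-TZVP//B3LYP-D3(BJ)/def2-SVP gives a barrier, counted from the separated molecules, that is 1.9 kcal/mol higher, in electronic energy in the gas phase.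

Where does the step lead? The path ends with a -55.1 kcal/mol reaction energy in electronic energy between the minima at the two ends of the path at ωB97M-V/def2-TZVP//B3LYP-D3(BJ)/def2-SVP in the gas phase. The calculation also has a -51.7 kcal/mol reaction energy in electronic energy between the minima at the two ends of the path at B3LYP-D3(BJ)/def2-SVP in the gas phase. The step shows a -60.8 kcal/mol reaction energy in electronic energy between the separate, relaxed molecules of the two sides at ωB97M-V/def2-TZVP//B3LYP-D3(BJ)/def2-SVP in the gas phase. The blind forecast of -42.0 kcal/mol for the reaction energy in electronic energy between the separate, relaxed molecules of the two sides at ωB97M-V/def2-TZVP//B3LYP-D3(BJ)/def2-SVP in the gas phase came out 18.8 kcal/mol too high.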